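`C[C@:9]1(c2cccc([N+](=O)[O-])c2)[CH2:3][C:6](=O)[O:1]1`

Look at the four bonds that have to change, C3-C9, O1-C6, C3-C6 and C9-O1, in this reaction: `C[C@:9]1(c2cccc([N+](=O)[O-])c2)[CH2:3][C:6](=O)[O:1]1>>C[C:9](c1cccc([N+](=O)[O-])c1)=[O:1].O=[C:6]=[CH2:3]`. As drawn, from left to right, this step is a [2+2] cycloreversion of a beta-lactone to a ketene and a carbonyl compound.

What do you have on the left? One molecule with a four-membered ring, made up of C9, C3, C6 and O1. Walk round that ring with me. C9 carries a methyl group and a phenyl ring, and the phenyl ring has a nitro group meta to the carbon bonded to C9. Inside the four-membered ring, C9 is bonded to C3 and to O1. That gives C9 four different groups, and it is a stereocentre as drawn. C3 is a methylene carbon with two hydrogens, lying between C9 and C6. C6 is the carbonyl carbon: its carbonyl oxygen stands outside the ring, and its two ring bonds go to C3 and O1. O1 is the ring oxygen, linking C6 to C9.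

Which bonds are lost? C3-C9 breaks and O1-C6 breaks, and these two bonds share no atom. What becomes of the other two ring bonds? C3-C6 rises to a double bond, and C9-O1 rises to a double bond.

What stands on the right, then? Two molecules. One is a ketone, in which C9 bears the methyl group, the nitrophenyl ring and a double bond to O1; with three groups, C9 is not a stereocentre. The other is the ketene, in which C3 keeps its two hydrogens and C6 keeps its oxygen.

The geometries come from B3LYP-D3(BJ)/def2-SVP; the barriers, electronic energies in the gas phase, count from the reactant at its lowest located minimum. From B3LYP-D3(BJ)/def2-SVP to B3LYP-D3(BJ)/def2-TZVP this step's barrier goes from 47.7 kcal/mol to 45.3 kcal/mol: by -2.4 kcal/mol. In its class, 164 steps computed alike, the same change comes to -2.8 kcal/mol in the median and to between -3.6 kcal/mol and -2.3 kcal/mol in eight of ten: this step lies inside that span. What to allow for on a next step of this class computed alike: 0.8 kcal/mol around the barrier at B3LYP-D3(BJ)/def2-SVP with the class's median added, as in eight of ten or more of these steps. On this step itself 47.7 kcal/mol with the median added gives 44.9 kcal/mol, 0.4 kcal/mol from the 45.3 kcal/mol at B3LYP-D3(BJ)/def2-TZVP: within that allowance; taken as it is, the barrier at B3LYP-D3(BJ)/def2-SVP misses that at B3LYP-D3(BJ)/def2-TZVP by 2.4 kcal/mol; this step is itself among the 164 steps counted. On the same geometries the more reliable ωB97M-V/def2-TZVP gives this step a barrier of 54.4 kcal/mol.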